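`C=C[C:8]#[N+:1][O-:9].COB(OC)[C:4]#[CH:6]>>C=C[c:8]1[n:1][o:9][c:4](B(OC)OC)[cH:6]1`

`C=C[C:8]#[N+:1][O-:9].CC(C)(C)[C:4]#[CH:6]>>C=C[c:8]1[n:1][o:9][c:4](C(C)(C)C)[cH:6]1`

As drawn, from left to right, either reaction is a 1,3-dipolar cycloaddition of a nitrile oxide to an alkyne.

Same in both: the nitrile oxide, with a vinyl group on C8. C8 is triple-bonded to N1, which carries the positive charge, and N1 is bonded to O9, which carries the negative one. Same alkyne core too: C4 triple-bonded to C6, with C6 the terminal carbon bearing a hydrogen. Bond changes, once for both: C8-C6 forms and O9-C4 forms. No bond breaks as drawn. C8-N1 and C6-C4, triple in the reactants, each drop to a double bond in the ring. The formal charges on N1 and O9 are gone in the product.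

The one change is the group on C4. The dimethoxyboryl member has a boron there bearing two methoxy groups; the tert-butyl member has a carbon bearing three methyl groups. Either group stands directly on a reacting atom, the alkyne carbon that takes on O9. Products: in each member a five-membered isoxazole ring made of C8, N1, O9, C4 and C6, with the vinyl group on C8, a hydrogen on C6, and the member's own group on C4.

The level B3LYP-D3(BJ)/def2-SVP and the gas phase apply to every barrier here; each structure is optimised at B3LYP-D3(BJ)/def2-SVP, and the harmonic frequencies are computed on it at the same level; two barriers that lie 1.0 kcal/mol or less apart count as too close to call; the two barriers have the same kind of zero: the separated molecules; the free energies are for 298.15 K, each molecule taken as an ideal gas at 1 atm; two freely moving molecules have become one body at the saddle point, which trades translation and rotation for vibration, and the free energy counts this trade where the electronic energy does not.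

The dimethoxyboryl member comes to a barrier of 6.9 kcal/mol in electronic energy, the tert-butyl member to one of 9.0 kcal/mol; the dimethoxyboryl member's is the lower by 2.1 kcal/mol.

The dimethoxyboryl member's barrier stands at 19.7 kcal/mol and the tert-butyl member's at 21.0 kcal/mol in free energy; the dimethoxyboryl member's is the lower by 1.3 kcal/mol.

With the change of the kind of energy the dimethoxyboryl member's barrier moves by +12.8 kcal/mol and the tert-butyl member's by +12.0 kcal/mol; the gap, the tert-butyl member's barrier less the dimethoxyboryl member's, goes from +2.1 kcal/mol to +1.3 kcal/mol: a move of 0.8 kcal/mol.

Taking the counted pairs of the class together, 182 pairs of 139 reactions, a gap moves by 0.6 kcal/mol in the median where a barrier moves by 12.2 kcal/mol (sizes alone), and by 1.2 kcal/mol or less in eight pairs of ten; 99 of the pairs have a gap that is called in electronic energy: in free energy the order is kept in 81 of these, turned round in 1 and too close to call in 17; this pair is one of those counted.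

Where a further pair of the class comes in, the gap in electronic energy stands for the gap in free energy, give or take 1.2 kcal/mol in eight cases of ten; a single barrier is another matter: its median move, 12.2 kcal/mol, is at least twice the gap's, 0.6 kcal/mol; none of these numbers says how accurate the harmonic treatment is.

Worked on this pair: a move of 0.8 kcal/mol, within the allowance of 1.2 kcal/mol; the dimethoxyboryl member has the lower barrier in electronic energy and in free energy alike: the order holds.

How often such an estimate holds was counted on some computed cases of the class; for further cases it may hold less often.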